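`CC(=O)/[CH:8]=[N+:4](/C)[O-:1].N#CC[CH:9]=[CH2:7]>>CC(=O)[C@@H:8]1[N:4](C)[O:1][CH2:7][C@@H:9]1CC#N`

`CC(=O)/[CH:8]=[N+:4](/C)[O-:1].CO[CH:9]=[CH2:7]>>CO[C@H:9]1[C@@H:8](C(C)=O)[N:4](C)[O:1][CH2:7]1`

As drawn, from left to right, either reaction is a 1,3-dipolar cycloaddition of a nitrone to an alkene.

One group is swapped between these two drawings, and it stands on C9 of the alkene: the cyanomethyl member has a cyanomethyl group there, a methylene carbon carrying a cyano group, and the methoxy member has a methoxy group, bonded to C9 through its oxygen. The nitrone is the same in both. Its working part is the chain of C8, N4 and O1: C8 is double-bonded to N4, N4 carries a positive charge and a methyl group, and O1 carries a negative charge. C8 also bears an acetyl group and one hydrogen. In the alkene partner, C9 is double-bonded to C7, and C7 is a methylene end.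

The same bonds change in both members. C8-C9 forms and O1-C7 forms, tying the two partners to each other. C8-N4 drops to a single bond, and C9-C7 drops to a single bond. The swapped group therefore stands directly on an atom that gains a bond. Each product is a saturated ring of five atoms, an isoxazolidine, running O1, N4, C8, C9, C7 and back to O1, with the charges on N4 and O1 gone. The methyl group stays on N4, the acetyl group on C8, and the swapped group on C9.

For either member a barrier is the height above the separated molecules; the kind of energy and the level stay the same throughout: electronic energy, at B3LYP-D3(BJ)/def2-SVP; which barrier is the lower is said only for gaps over 1.0 kcal/mol; both media are asked on one set of geometries, optimised in the gas phase. The members are compared by their exo transition states, and the endo ones are left out.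

The cyanomethyl member's barrier stands at 9.6 kcal/mol and the methoxy member's at 13.4 kcal/mol in the gas phase: the two lie 3.8 kcal/mol apart, and the cyanomethyl member has the lower barrier.

In a conductor-like polarizable continuum model of acetonitrile one finds a barrier of 11.8 kcal/mol for the cyanomethyl member and of 16.3 kcal/mol for the methoxy member; the cyanomethyl member's is the lower by 4.5 kcal/mol.

From the gas phase to the conductor-like model of acetonitrile the cyanomethyl member's barrier moves by +2.2 kcal/mol and the methoxy member's by +2.9 kcal/mol; with its sign, as the methoxy member's barrier less the cyanomethyl member's, the gap reads +3.8 kcal/mol and then +4.5 kcal/mol: a move of 0.7 kcal/mol.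

For the 161 pairs counted in this class, which 208 reactions make up, a gap moves by 0.4 kcal/mol in the median where a barrier moves by 2.9 kcal/mol (sizes alone), and by 1.0 kcal/mol or less in eight pairs of ten; the order that is called in the gas phase, in 97 pairs, stands in the conductor-like model of acetonitrile in 78, is turned round in 2 and is too close to call in 17; this pair is among those counted.

For a further pair of this class, take the gap in the gas phase as the estimate of the gap in the conductor-like model of acetonitrile, usually to within 1.0 kcal/mol; a barrier by itself moves by 2.9 kcal/mol in the median, at least twice as far as a gap (0.4 kcal/mol); these numbers leave aside how near the continuum model comes to the truth.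

Here the gap moves by 0.7 kcal/mol and so lies within the 1.0 kcal/mol that eight of ten keep; and the order stands: the lower barrier is the cyanomethyl member's in the gas phase and in the conductor-like model of acetonitrile.

How often such an estimate holds was counted on some computed cases of the class; for further cases it may hold less often.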